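`[CH2:1]=[CH:7][CH:2]=[CH2:4].C1CC1[CH:3]=[O:8]>>C1CC1[C@H:3]1[CH2:1][CH:7]=[CH:2][CH2:4][O:8]1`

`[CH2:1]=[CH:7][CH:2]=[CH2:4].CC(C)[CH:3]=[O:8]>>CC(C)[C@H:3]1[CH2:1][CH:7]=[CH:2][CH2:4][O:8]1`

The two reactions shown share their class: either one, taken from left to right as drawn, is a hetero-Diels-Alder reaction of a diene with a heterodienophile.

A single group separates the cyclopropyl member from the isopropyl member: C3 bears a cyclopropyl ring in the one and an isopropyl group in the other. On the left-hand side of each reaction stand two molecules: the diene, its carbons C1, C7, C2 and C4 in a chain, and an aldehyde with its carbonyl group made of C3 and O8. On the right-hand side stands one molecule, a six-membered ring of C3, C1, C7, C2, C4 and O8. In both members C1-C3 forms and C4-O8 forms, and these two bonds close the ring. The three double bonds of the left-hand side are gone: C1-C7 drops to a single bond, C2-C4 drops to a single bond and C3-O8 drops to a single bond. C7-C2 rises to a double bond. The changed group stands on C3 on both sides, directly on an atom whose bonds change: the carbonyl carbon on the left-hand side, and on the right-hand side the ring carbon between C1 and O8.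

Only the level changes; the reaction energies stay electronic and in the gas phase; both reaction energies are defined alike: the difference between the separate, relaxed molecules of the two sides, with the left-hand side subtracted; the same structures, those optimised at B3LYP-D3(BJ)/def2-SVP, are used at both levels; which member has the lower, that is the more negative, reaction energy is said only for differences above 1.0 kcal/mol.

The cyclopropyl member has a reaction energy of -24.2 kcal/mol at M06-2X/def2-TZVP, the isopropyl member one of -27.3 kcal/mol; the difference comes to 3.1 kcal/mol, and the lower value belongs to the isopropyl member.

At ωB97M-V/def2-TZVP the cyclopropyl member shows a reaction energy of -24.1 kcal/mol, the isopropyl member one of -26.7 kcal/mol; the difference comes to 2.6 kcal/mol, and the lower value belongs to the isopropyl member.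

Subtracting the cyclopropyl member's reaction energy from the isopropyl member's gives the energy of a formal exchange: the isopropyl member's reaction forwards, the cyclopropyl member's backwards.

The cyclopropyl member's reaction energy shifts by +0.1 kcal/mol between M06-2X/def2-TZVP and ωB97M-V/def2-TZVP; the isopropyl member's shifts by +0.6 kcal/mol: the difference goes from -3.1 kcal/mol to -2.6 kcal/mol, a change of 0.5 kcal/mol.

For 527 pairs from 530 reactions of the class, the median shift of a reaction energy is 0.7 kcal/mol in size, the median change of a difference 0.2 kcal/mol; eight in ten differences change by 0.5 kcal/mol or less; of 373 pairs with a lower member at M06-2X/def2-TZVP, that member is still the lower at ωB97M-V/def2-TZVP in 354, the other one in none, and the call is too close in 19; this pair is part of that count.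

Looking ahead to the next pair of this class, take the difference as it stands at M06-2X/def2-TZVP and use that value at ωB97M-V/def2-TZVP: eight pairs out of ten stay within 0.5 kcal/mol; of the 373 ranked pairs the ranking survives in 354; one reaction energy alone shifts by 0.7 kcal/mol in the median, at least double the 0.2 kcal/mol of a difference; the counts compare one setting with the other and give no verdict on either level.

The rule, applied to this pair, misses by 0.5 kcal/mol, within the 0.5 kcal/mol allowed; the ranking is the same both times: the isopropyl member lies lower at M06-2X/def2-TZVP and at ωB97M-V/def2-TZVP.

How often such an estimate holds was counted on some computed cases of the class; for further cases it may hold less often.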